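On the end carbon of the ketene `O=[C:2]=[CH:3]Br`, labelled C3, sit a bromine atom and one hydrogen. C3 is doubly bonded to C2, and C2 also has a double bond to the ketene oxygen and carries no other substituent. The second molecule, `COC(=O)OC[CH:6]=[O:5]`, is an aldehyde. Its formyl group consists of C6, which bears one hydrogen, and O5, and beside C6 stands a methylene carbon. That methylene carbon is bound through an oxygen atom to a carbonyl carbon, which in turn is bound to a methoxy group, so the whole substituent on the methylene carbon is a methyl carbonate group.

The reaction as drawn is `O=[C:2]=[CH:3]Br.COC(=O)OC[CH:6]=[O:5]>>COC(=O)OC[C@@H:6]1[C@H:3](Br)[C:2](=O)[O:5]1`. Two bonds form between the molecules: C3-C6 forms, joining the end carbon of the ketene to the formyl carbon, and C2-O5 forms, joining the central carbon of the ketene to the formyl oxygen. In the same step, C3-C2 drops to a single bond and C6-O5 drops to a single bond.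

The product is `COC(=O)OC[C@H:6]1[O:5][C:2](=O)[C@H:3]1Br`. It is a lactone whose ring has four members: three carbons and one oxygen. Going round this ring from O5, the atoms are C2, C3 and C6, and C6 is bonded back to O5. C2 keeps the former ketene oxygen, now as the exocyclic carbonyl oxygen of the lactone. C3 keeps its bromine and its hydrogen and stands between C2 and C6. C6 keeps its hydrogen and its methylene carbon, through which the methyl carbonate group, unchanged as drawn, is attached to the ring. C3 and C6 are the two stereocentres of the product, each drawn with a defined configuration.

This reaction's class has a card, which rests on 30 reactions of our own computing; each is, as drawn, a [2+2] cycloaddition of a ketene with a carbonyl compound to a beta-lactone, and has a path that joins its two ends; all of them pair a monosubstituted ketene with an aliphatic aldehyde, vary in the group on the ketene's end carbon and in the group on the methylene carbon beside the formyl group, and have a halogen and a group bound through O, N, S or Se as their varied groups. A barrier counts from the separated molecules; all energies are electronic, at ωB97M-V/def2-TZVP//B3LYP-D3(BJ)/def2-SVP in the gas phase. The card's barriers have a median of 16.5 kcal/mol; eight of ten lie between 10.9 kcal/mol and 19.7 kcal/mol. How far such an estimate carries, the members show: left out in turn and given the median of the others, they are missed by 3.2 kcal/mol on the mean; for 40% of them the estimate lies within two kcal/mol. This reaction's own estimate, made without it, is 16.2 kcal/mol. Computed for this reaction itself, the barrier is 18.7 kcal/mol. That lies inside the span of the card's middle eight tenths. At 2.5 kcal/mol too low, the estimate's miss is smaller than the card's mean error of 3.2 kcal/mol. At the saddle point, for C3-C6 eight of ten of the card's reactions have 2.22 Å to 2.50 Å, the card estimates 2.35 Å, and the calculation gives 2.17 Å; for C2-O5 eight of ten of the card's reactions have 1.63 Å to 1.90 Å, the card estimates 1.78 Å, and the calculation gives 1.91 Å. The saddle point is early, judged by how far the bond changes have come.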